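`CC(C)O[C@@H:9]1[C:4](C)=[CH:7][S:6]1>>CC(C)O/[CH:9]=[C:4](\C)[CH:7]=[S:6]`

`C[C:4]1=[CH:7][S:6][C@@H:9]1Cc1ccccc1>>C/[C:4]([CH:7]=[S:6])=[CH:9]\Cc1ccccc1`

The pair shown is made of two reactions of a single class: each time, from left to right as drawn, a four-electron ring opening of a 2H-thiete.

The isopropoxy member and the benzyl member share the ring and every bond change, and I note those once for the pair. On the left-hand side of each stands a four-membered ring of S6, C7, C4 and C9, with the double bond between C4 and C7. On the right-hand side stands an open chain running S6, C7, C4, C9. S6-C9 breaks, and the ring is gone with it. S6-C7 rises to a double bond, C4-C9 rises to a double bond, and C7-C4 drops to a single bond. No bond on the right-hand side joins a new pair of atoms.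

The one changed group sits on C9, an atom whose bonds change, on both sides. In the isopropoxy member, C9 carries the oxygen of the isopropoxy group, and the isopropyl carbons hang on that oxygen. In the benzyl member, C9 carries the methylene of the benzyl group, and the phenyl ring hangs on that methylene. On the left-hand side, the group's attached atom stands two bonds from S6 and two from C4. On the right-hand side, it stands two bonds from C4 and four from S6.

Either member's reaction energy is a difference between the reactant and the product, each at its lowest located minimum: right-hand side less left-hand side; neither kind of energy has structures of its own: structures and harmonic frequencies are those of B3LYP-D3(BJ)/def2-SVP; neither the level nor the medium changes: each number is a reaction energy at B3LYP-D3(BJ)/def2-SVP in the gas phase; lower means more negative or less positive, and a lower member is named only where the two differ by more than 1.0 kcal/mol; in the free energies the temperature is 298.15 K and each molecule is an ideal gas at 1 atm.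

Taken in electronic energy, the reaction energy is -15.8 kcal/mol in the isopropoxy member's case and -7.2 kcal/mol in the benzyl member's; the isopropoxy member's reaction energy is the lower of the two, by 8.6 kcal/mol.

In free energy the isopropoxy member shows a reaction energy of -16.5 kcal/mol, the benzyl member one of -8.9 kcal/mol, so that the isopropoxy member lies 7.6 kcal/mol lower.

The benzyl member's reaction energy less the isopropoxy member's equals the energy of an exchange on paper, in which the benzyl member's reaction runs forwards and the isopropoxy member's backwards.

The isopropoxy member's reaction energy shifts by -0.7 kcal/mol between electronic energy and free energy; the benzyl member's shifts by -1.7 kcal/mol; that takes the difference from +8.6 kcal/mol to +7.6 kcal/mol: a change of 1.0 kcal/mol.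

The count for this class covers 87 pairs built from 82 reactions: a reaction energy shifts by 0.7 kcal/mol in the median, a difference by 0.3 kcal/mol (sizes only); eight in ten differences change by 0.7 kcal/mol at most; a lower member is named in electronic energy in 64 pairs; in free energy that member stays lower in 63, gives way in none, and the call is too close in 1; the pairs counted for the class include this pair.

In the case of one more pair from this class, estimate the difference in free energy by the one in electronic energy; eight times out of ten the two lie within 0.7 kcal/mol; the lower member stays the lower in 63 of 64 pairs that can be ranked; single reaction energies are shifted at least twice as much, 0.7 kcal/mol against 0.3 kcal/mol in the median; what is measured is the change of the kind of energy, not the error of the harmonic treatment.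

For this pair the rule is off by 1.0 kcal/mol, a miss outside the 0.7 kcal/mol that covers eight pairs in ten; in electronic energy as in free energy, the lower reaction energy belongs to the isopropoxy member.

How often such an estimate holds was counted on some computed cases of the class; for further cases it may hold less often.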